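The forecaster thought of two neutral closed-shell partners on seeing `[BH3-:3][NH3+:8].Cc1ccc(/[CH:9]=[N:7]/C)cc1>>[BH2:3][NH2:8].Cc1ccc([CH2:9][NH:7]C)cc1`. The step drawn here, read from left to right, is a transfer of two hydrogens from an amine borane to an imine. Partner A is `[BH3-:3][NH3+:8]`, which bears H8, B3, H3 and N8, and partner B is `C/[N:7]=[CH:9]/c1ccc(C)cc1`, which bears N7 and C9. In partner A, H8 stands on N8 and H3 stands on B3, and B3 and N8 are bonded to each other. In partner B, C9 and N7 share a double bond; C9 carries a benzene ring with a para methyl group, and N7 carries a methyl group. On the way to the products, H8-N8 and B3-H3 break, H8-N7 and H3-C9 form, and C9-N7 drops to a single bond.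

The forecaster reasoned that H3 would be rich in electron density and that H8 would be acidic. It judged that C9 would be depleted of electrons and that N7 would be basic. The forecaster argued that partial charge separation would build up around the cycle of moving atoms. It expected a barrier under that of an unpolarized alkene, and it expected that barrier to stay a real hurdle. The forecaster guessed one figure for that height.

For the geometry, the forecaster reasoned that C9 would have to rehybridize inside a conjugated system, and that H3 would have to travel to it. It expected B3-H3 to be stretched past its normal length. It guessed a distance for the forming H3-C9 bond as well. The forecaster reasoned that forming and breaking would both stand at about the middle of their change, and that the transition state would sit centrally on the path.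

The two partners come first, each on its own. Partner B has the HOMO of partner B at -6.4 eV at B3LYP-D3(BJ)/def2-SVP, and partner A has the LUMO of partner A at 0.1 eV at B3LYP-D3(BJ)/def2-SVP. The opposite pairing has the HOMO of partner A at -7.4 eV at B3LYP-D3(BJ)/def2-SVP and the LUMO of partner B at -1.2 eV at B3LYP-D3(BJ)/def2-SVP. The gap from the HOMO of partner B to the LUMO of partner A at B3LYP-D3(BJ)/def2-SVP, 6.5 eV, is larger than the gap from the HOMO of partner A to the LUMO of partner B at B3LYP-D3(BJ)/def2-SVP, 6.2 eV.

Then comes the height of the climb. The path runs in one stage. Barriers are counted from the complex of the two partners; unless something else is named they are given in electronic energy, in the gas phase, at ωB97M-V/def2-TZVP//B3LYP-D3(BJ)/def2-SVP. For this pair of molecules the calculation finds a barrier of 23.6 kcal/mol in electronic energy above the complex of the two partners at ωB97M-V/def2-TZVP//B3LYP-D3(BJ)/def2-SVP in the gas phase. The blind forecast of 20.0 kcal/mol for the barrier in electronic energy above the complex of the two partners at ωB97M-V/def2-TZVP//B3LYP-D3(BJ)/def2-SVP in the gas phase lies 3.6 kcal/mol under the calculated value. Across the whole step the energy change comes to a -20.7 kcal/mol reaction energy in electronic energy between the minima at the two ends of the path at ωB97M-V/def2-TZVP//B3LYP-D3(BJ)/def2-SVP in the gas phase.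

Now for the geometry, starting with H3, the hydrogen that leaves boron. B3-H3 goes from a B3-H3 distance of 1.23 Å at the reactant end of the path to a B3-H3 distance of 1.33 Å at the transition state. The forecast of 1.40 Å for B3-H3 is 0.07 Å longer than the calculated value and counts as a hit. On the carbon side, the optimised structure has an H3-C9 distance of 1.68 Å. The forecast of 1.50 Å for H3-C9 is 0.18 Å shorter than the calculated value. The other moving hydrogen is H8. H8-N8 goes from an H8-N8 distance of 1.04 Å at the reactant end of the path to an H8-N8 distance of 1.34 Å at the transition state. The new bond to N7 shows an H8-N7 distance of 1.25 Å, and then an H8-N7 distance of 1.02 Å at the product end of the path.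

Lengths are one measure, and electron sharing is another. Bond orders are Wiberg bond orders in the IAO basis and charges are IAO charges, at B3LYP-D3(BJ)/def2-SVP. How far has each bond come? The bond order of H8-N7 at the transition state, 0.49, is larger than that of H3-C9, 0.24. The bond order of H8-N8 at the transition state, 0.42, is smaller than that of B3-H3, 0.67. The two bonds between heavy atoms show a bond order of 1.47 for C9-N7 at the transition state and a bond order of 0.94 for B3-N8. For the hydrogen bound for nitrogen, H8-N7 has covered 48% of the way to its product bond order, and H8-N8 has covered 49% of the way to its product bond order. H8-N8 and H8-N7 are about equally far along at the transition state. For the hydrogen coming from boron, B3-H3 has covered 31% of the way to its product bond order at the transition state, and H3-C9 has covered 26% of the way to its product bond order. On average the four forming and breaking bonds stand at 39% of their change in bond order. The blind forecast that the transition state would be central does not hold: the transition state is early.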